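In `Fc1cccc([C@H:6]([CH:9]=[CH2:7])[O:8][C:4]#[N:5])c1>>Fc1cccc(/[CH:6]=[CH:9]/[CH2:7][N:5]=[C:4]=[O:8])c1`, the bond to be made is N5-C7 and the bond to be broken is O8-C6. As drawn, from left to right, this step is a [3,3]-sigmatropic rearrangement of an allylic cyanate or thiocyanate to an isocyanate or isothiocyanate. The reactant `[CH2:7]=[CH:9][C@H:6]([O:8][C:4]#[N:5])c1cccc(F)c1` is built around C6, a stereocentre that carries four different groups: a hydrogen atom, an aromatic ring with fluorine meta to C6, the vinyl group C9-C7 and the cyanate oxygen O8. O8 is joined to C4, and C4 is joined to N5 by a triple bond, so the cyano group ends in a nitrogen atom with no substituent. At the far end of the vinyl group, C7 is a terminal methylene carbon with two hydrogens, and C9, between C7 and C6, bears one hydrogen. In the reactant, four atoms lie between N5 and C7 along the chain: C4, O8, C6 and C9. At the saddle point, the reacting atoms C4, N5, C7, C9, C6 and O8 form a ring of six atoms. Four further bonds change order in the same step. C4-O8 rises to a double bond and C6-C9 rises to a double bond, while N5-C4 drops from a triple to a double bond and C9-C7 drops to a single bond. The aromatic ring and its fluorine take part in none of these changes. The product `[O:8]=[C:4]=[N:5][CH2:7]/[CH:9]=[CH:6]/c1cccc(F)c1` carries an isocyanate group on the methylene carbon C7. C6 is now an alkene carbon that bears one hydrogen and the aryl ring, and as drawn, the aryl ring and C7 stand on opposite sides of the C6-C9 double bond. Geometries from B3LYP-D3(BJ)/def2-SVP; on them electronic energies in the gas phase, barriers from the reactant at its lowest located minimum. -1.4 kcal/mol: by so much this step's barrier moves from B3LYP/def2-SVP, 11.0 kcal/mol, to B3LYP-D3(BJ)/def2-SVP, 9.6 kcal/mol. That move has a median of -1.8 kcal/mol in its class (165 steps computed alike) and runs from -2.7 kcal/mol to -0.8 kcal/mol in eight of ten: this step lies inside that span. The barrier at B3LYP/def2-SVP with the class's median added came within 1.0 kcal/mol of the barrier at B3LYP-D3(BJ)/def2-SVP in eight of ten or more of these steps: allow for as much on a next step of the class. For this step too the sum came within the allowance: 9.2 kcal/mol, 0.4 kcal/mol from its barrier at B3LYP-D3(BJ)/def2-SVP.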